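The question is where on its path the saddle point of this step lies, and where that places the step among others of its class. At the reactant end of the path, before any bond has started to change, stands a single molecule, `CC(=O)OC[C@@]1(C(F)(F)F)CC(=O)O1`, and the step as drawn, with its reacting atoms labelled, is `CC(=O)OC[C@@:1]1(C(F)(F)F)[CH2:5][C:2](=O)[O:6]1>>CC(=O)OC[C:1](C(F)(F)F)=[CH2:5].O=[C:2]=[O:6]`. As drawn, from left to right, this step is a loss of carbon dioxide from a beta-lactone ([2+2] cycloreversion to an alkene).

The reactant holds a four-membered ring of three carbon atoms and one oxygen atom. Going round that ring, C1 is bonded to C5, C5 to C2, C2 to O6, and O6 back to C1. C2 is the carbonyl carbon of the lactone: besides C5 and O6 it bears a doubly bonded oxygen atom, which carries no label and stays on C2 on both sides of the reaction. C5 is a methylene carbon with two hydrogens and no other substituent. C1 bears no hydrogen. Outside the ring it carries two groups, a trifluoromethyl group and an acetoxymethyl group, whose methylene carbon links C1 to the oxygen of an acetate ester. That ester group stays as drawn on both sides. C1 is also the one stereocentre of the reactant as drawn.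

Two bonds of the ring break. C5-C2 breaks, which separates the methylene carbon from the carbonyl carbon. C1-O6 breaks, which separates the ring oxygen from the carbon bearing the two groups. The other two ring bonds stay and change their order. C5-C1 rises to a double bond, and O6-C2 rises to a double bond. The ring thus parts into two fragments, each made of two ring atoms. In the alkene the mark of the stereocentre on C1 is gone. C1 and C5 leave as the alkene `[CH2:5]=[C:1](COC(C)=O)C(F)(F)F`, in which C5 is a methylene end and C1 keeps the trifluoromethyl group and the acetoxymethyl group. C2 and O6 leave, with the unlabelled oxygen atom, as carbon dioxide, `O=C=O`.

At B3LYP-D3(BJ)/def2-SVP in the gas phase: electronic energies, counted from the minimum at the reactant end of the path; a bond's progress is the share made of its change in Wiberg bond order between the path's two ends. The barrier comes to 41.3 kcal/mol, the reaction energy to -14.7 kcal/mol. The saddle point in numbers: C5-C2 1.81 Å (bond order 0.52) and C1-O6 2.11 Å (bond order 0.21). At the saddle point the two breaking bonds have come 61% of their way on the mean; its class, 142 steps computed alike, has a median of 59%, with eight of ten from 57% to 60%: this step lies at the upper edge of that span. These steps split at their median reaction energy, -14.7 kcal/mol: the more downhill half has its saddle points at a median of 59%, the other half at 59%: in this class the two halves do not part clearly; this step is of the more downhill half. Its class beside two others computed alike, in the order of their median reaction energies; each gives that median and the median of how far the bonds have come at the saddle points: 273 steps of the kind a 1,3-dipolar cycloaddition of a nitrile imine to an alkene: -56.0 kcal/mol, 23%; this step's own class, 142 steps: -14.7 kcal/mol, 59%; 74 steps of the kind a loss of dinitrogen from a 2,5-disubstituted tetrazole to a nitrile imine: +20.4 kcal/mol, 68%. Over the steps of this step's class the bond in C5-C2's place is the further along at the saddle point in 0 of every 100, the one in C1-O6's place in 98; in 2 the two are level or no call can be made; in this step C1-O6 is the further along.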